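Groups at the reacting atoms of `C1CC([C@H:3]2[CH:8]=[CH:6][CH2:2][N:9]=[N:4]2)C1>>C1CC(/[CH:3]=[CH:8]\[CH:6]=[CH2:2])C1.[N:4]#[N:9]`: C3 carries a cyclobutyl group and one hydrogen, while C2 is a methylene carbon with two hydrogens. As drawn, from left to right, this step is a retro-Diels-Alder loss of dinitrogen from a 3,6-dihydropyridazine to a diene. The reactant `[CH:6]1=[CH:8][C@H:3](C2CCC2)[N:4]=[N:9][CH2:2]1` has a six-membered ring made of C3, C8, C6, C2, N9 and N4. Its one substituent is the cyclobutyl group, a four-membered carbon ring attached through a single carbon to C3. C3 is also the one stereocentre, and it is bonded to N4 on one side and to C8 on the other. C2 is bonded to N9 and C6. C8 and C6 each carry one hydrogen and share the ring's carbon-carbon double bond, and N9 and N4 share a double bond. Two bonds break: C3-N4 and C2-N9. N4 and N9 leave as one molecule, `[N:4]#[N:9]`, drawn with a triple bond N9-N4. In the other product, `[CH2:2]=[CH:6]/[CH:8]=[CH:3]\C1CCC1`, C3-C8 rises to a double bond, C6-C2 rises to a double bond, and C8-C6 drops to a single bond. The new C3-C8 double bond is drawn Z, with the cyclobutyl group and C6 cis across it, and C2 is now a terminal methylene carbon. A solvent model enters by single points alone, on the geometries optimised in the gas phase; all barriers rest on electronic energies from B3LYP-D3(BJ)/def2-SVP; every barrier is taken from the reactant at its lowest located minimum. This step's barrier stands at 13.8 kcal/mol in a conductor-like polarizable continuum model of acetonitrile and at 14.3 kcal/mol in the SMD (solvation model based on density) continuum model of acetonitrile; the shift with the change of model is +0.5 kcal/mol. Across the 345 steps counted in this class, the median shift of the barrier is +0.7 kcal/mol; eight of ten lie between +0.5 kcal/mol and +0.9 kcal/mol; this step is one of the counted; it lies at the lower edge of that span. If a further step of this class is in question, add 0.7 kcal/mol to the value in the conductor-like model of acetonitrile, and the result estimates that step's barrier in the SMD model of acetonitrile; the margin that goes with the estimate is 0.2 kcal/mol (so far does the span reach from its median); the margin tells how well the one model's barrier can stand in for the other's, nothing on either model's accuracy. Carried out on this step, the rule gives 13.8 kcal/mol plus 0.7 kcal/mol, that is 14.5 kcal/mol, and the calculation in the SMD model of acetonitrile has 14.3 kcal/mol, and that leaves 0.2 kcal/mol, inside the margin; the barrier in the conductor-like model of acetonitrile, left as it is, lies 0.5 kcal/mol from the value computed in the SMD model of acetonitrile.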